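`N#[C:2][CH2:5][CH2:1][CH:9]=O`

Which bonds have to be made and which broken among C9, C2, C1 and C5? You can read them off the step as drawn: `N#[C:2][CH2:5][CH2:1][CH:9]=O>>[CH2:5]=[CH2:1].N#[C:2][CH:9]=O`. Steps of two public data sets, computed anew, with the same pattern of forming, breaking and order-changing bonds between the same elements make up its class.

Start on the left, where you have one molecule, `N#[C:2][CH2:5][CH2:1][CH:9]=O`. What is it? An open chain in which C2, C5, C1 and C9 stand in a row. C2 is the carbon of a cyano group, triple-bonded to nitrogen. C9 is the carbon of an aldehyde group, and it bears a double bond to oxygen and one hydrogen. Between these two ends you find C5 and C1, two methylene groups with two hydrogens each; C5 is joined to C2, and C1 is joined to C9.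

Now, what has to change? C5-C2 breaks, and C1-C9 breaks. C9-C2 forms, joining the two end carbons of the chain. C1-C5, drawn as a single bond on the left, rises to a double bond. What about the cyano triple bond and the carbon-oxygen double bond? You will see both drawn the same on the two sides of the arrow.

Where are the reacting atoms at the saddle point? They form a ring of four atoms: C1, C5, C2 and C9.

And what comes out? Two molecules. One is ethene, `C=C`, built from the two methylene groups. The other is `N#CC=O`, in which the cyano group stands directly on the aldehyde carbon.

On geometries from B3LYP-D3(BJ)/def2-SVP throughout: electronic energies in the gas phase, with barriers from the minimum at the reactant end of the path. At M06-2X/def2-TZVP this step's barrier is 88.3 kcal/mol, at ωB97M-V/def2-TZVP 88.6 kcal/mol: a move by +0.3 kcal/mol. Over 413 steps of the class, computed alike, that change has a median of +0.6 kcal/mol; its middle eight tenths run from -0.9 kcal/mol to +1.7 kcal/mol: this step lies inside that span. In eight of ten or more of these steps the class's median, added to the barrier at M06-2X/def2-TZVP, gave the barrier at ωB97M-V/def2-TZVP to within 1.5 kcal/mol: on a next step of the class computed alike allow for that much. For this step the sum is 88.9 kcal/mol and the barrier at ωB97M-V/def2-TZVP 88.6 kcal/mol: 0.3 kcal/mol apart, within the allowance; taken as it is, the barrier at M06-2X/def2-TZVP misses that at ωB97M-V/def2-TZVP by 0.3 kcal/mol; this step is itself among the 413 steps counted.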